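In `[H]/[N:7]=[C:5](C)\N=[C:8](\C)[CH:6](C)[NH2:1]>>[H]/[N:1]=[CH:6]\C.C[C:5]1([NH2:7])N=[C:8]1C`, the bonds C8-C5 and N7-H1 have to be made, and the bonds C6-C8 and N1-H1 have to be broken. The bonds that change in this step: a carbon-carbon bond forms, a hydrogen-nitrogen bond forms, a carbon-carbon bond breaks, a hydrogen-nitrogen bond breaks, a carbon-nitrogen single bond becomes a double bond and a carbon-nitrogen double bond becomes a single bond; the members of its class, steps that start from one molecule, drawn from two public data sets and recomputed here, share this pattern. Membership goes by the changing bonds and by which of them share an atom, not by what else the molecule bears; the largest member has 10 non-hydrogen atoms.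

The reactant `[H]/[N:7]=[C:5](C)\N=[C:8](\C)[CH:6](C)[NH2:1]` is one open chain. At one end stands N7, an imine nitrogen that bears one hydrogen and is double-bonded to C5. C5 carries a methyl group and is joined to an unlabelled nitrogen, which is double-bonded to C8. C8 carries another methyl group and is joined to C6. C6 bears one hydrogen, a methyl group and the amino nitrogen N1, and H1 is one of the two hydrogens on N1. The loss of C6-C8 divides the chain into two molecules, one of them holding C6 and N1. H1 starts on N1 and ends on N7. C6-N1 rises to a double bond, and C5-N7 drops to a single bond. The new bond C8-C5 joins the two carbons on either side of the unlabelled nitrogen. At the saddle point, N1, C6, C8, C5, N7 and H1 form a ring of six atoms. One product is the imine `[H]/[N:1]=[CH:6]\C`, with one hydrogen on N1. The other, `C[C:8]1=N[C:5]1(C)[NH2:7]`, is new in its three-membered ring of C5, C8 and the unlabelled nitrogen, and C5 now bears an amino group, N7 with two hydrogens.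

Measured from the minimum at the reactant end of the path, the two barriers share one level, B3LYP-D3(BJ)/def2-SVP, which also gave geometries and harmonic frequencies; the gas counts as ideal, 1 atm, 298.15 K; in this class one molecule passes through the saddle point. Zero-point energy, thermal enthalpy and entropy all change on the way up; the first two changes, and minus the temperature times the third, make the electronic barrier a free energy of activation. The electronic barrier of this step, 74.1 kcal/mol, becomes 69.9 kcal/mol in free energy: the correction amounts to -4.2 kcal/mol. 39 steps of the class are counted: their median correction is -3.1 kcal/mol, and four of five run from -4.5 kcal/mol to -2.0 kcal/mol; this step's correction lies inside that range. On a further step of the class take 3.1 kcal/mol off the electronic barrier and keep a margin of 1.4 kcal/mol: that held in at least four of five counted steps. Checked on this step itself: 71.0 kcal/mol from the rule, 69.9 kcal/mol from the calculation, a distance of 1.1 kcal/mol, inside the margin.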